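`C[C@@:4]1(c2ccc(Cl)cc2)[CH:8]=[CH:6][CH2:5][S:9]1(=O)=O`

Two bonds have to break here, C4-S9 and C5-S9, and no new link between atoms has to be made, as the drawn step shows: `C[C@@:4]1(c2ccc(Cl)cc2)[CH:8]=[CH:6][CH2:5][S:9]1(=O)=O>>C/[C:4](c1ccc(Cl)cc1)=[CH:8]\[CH:6]=[CH2:5].O=[S:9]=O`. As drawn, from left to right, this step is a cheletropic loss of sulfur dioxide from a 3-sulfolene to a diene.

On the left stands one molecule, a five-membered ring of four carbons and one sulfur, with two oxygens on the sulfur as a sulfone. S9 is tied into that ring through C4 and C5. C4 is a fully substituted stereocentre: along with its bonds to S9 and C8 it carries a methyl group and a para-chlorophenyl group. C5 is a methylene carbon with two hydrogens. The ring double bond lies between C8 and C6, and each of these two carbons carries one hydrogen.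

On the right stand two molecules. One is S9 with its two oxygens, now free of carbon. The other is an open-chain diene whose four-carbon backbone runs C4, C8, C6, C5. The bonding inside that backbone is rearranged: C4-C8 rises to a double bond, C6-C5 rises to a double bond, and C8-C6 drops to a single bond. C4 is no longer a stereocentre on this side. As drawn, its methyl group lies cis to C6 across the new double bond, and its para-chlorophenyl group lies trans to C6. C5 ends as a terminal methylene.

The class is one in which one molecule becomes two; geometries, harmonic frequencies and energies are all computed at B3LYP-D3(BJ)/def2-SVP in the gas phase; both reaction energies are differences between the separate, relaxed molecules of the two sides, product side less reactant side. This step has an electronic reaction energy of 6.1 kcal/mol; with zero-point energy it stands at 2.7 kcal/mol: a correction of -3.4 kcal/mol. Zero-point energy is what vibrations hold even at absolute zero; one molecule ends as two, so some vibrations have turned into free motion, and the product side holds less zero-point energy. For the 8,144 computed steps of whatever class in which one molecule becomes two, the largest with 24 non-hydrogen atoms, the middle one of the corrections is -3.8 kcal/mol; four in five stay between -5.0 kcal/mol and -2.4 kcal/mol; for a step whose class is not counted, that gives: electronic reaction energy less 3.8 kcal/mol, margin 1.4 kcal/mol. For the 493 steps counted in this class alone the correction has a median of -3.5 kcal/mol and spans -3.8 kcal/mol to -3.2 kcal/mol in four cases of five; the step told here stands inside that range. On a further step of the class the estimate of the reaction energy with zero-point energy is its electronic reaction energy less 3.5 kcal/mol, give or take 0.3 kcal/mol, as far as that range reaches from the median; the two margins come from how far the corrections scatter; the error of the level itself is in neither. For this step the count of molecules alone leads to 2.3 kcal/mol, the calculation to 2.7 kcal/mol: a gap of 0.4 kcal/mol, inside the count's margin of 1.4 kcal/mol. The class's rule on this step: 6.1 kcal/mol less 3.5 kcal/mol gives 2.6 kcal/mol, 0.1 kcal/mol from the computed 2.7 kcal/mol, inside the class's margin of 0.3 kcal/mol; here the class's rule comes nearer. This step's electronic reaction energy is better taken from ωB97M-V/def2-TZVP, which on the same geometries gives +14.3 kcal/mol.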